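Notes on this step. What the forecaster could see: the structures, the bonds that change, the level and the medium. What it could not see: any number from the calculation.

The reaction as drawn: `COC(OC)[C:5]1=[CH:2][C@@H:1](C)[N:9]=[N:3][CH2:6]1>>COC(OC)[C:5](/[CH:2]=[CH:1]\C)=[CH2:6].[N:9]#[N:3]`. As drawn, from left to right, this step is a retro-Diels-Alder loss of dinitrogen from a 3,6-dihydropyridazine to a diene.

Read the drawing first. Going round the ring, the atoms are C1, C2, C5, C6, N3, N9, and then back to C1, which makes six ring atoms. C1 carries a methyl group and one hydrogen. C5 carries the dimethyl acetal group. C6 is a bare methylene. The ring holds a carbon-carbon double bond between C2 and C5, and an azo double bond between N3 and N9. C1-N9 and C6-N3 break. C1-C2 rises to a double bond, C5-C6 rises to a double bond, and C2-C5 drops to a single bond. N3 and N9 leave as dinitrogen. What stays behind is an open chain of C1, C2, C5 and C6 that keeps the methyl group on C1 and the acetal group on C5.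

Now the forecast. The forecaster pictured both carbon-nitrogen bonds breaking in one concerted event. The forecaster reasoned that a large driving force should come from the azo double bond turning into the triple bond of free dinitrogen and from the new conjugated diene. The forecaster concluded that so exothermic a step should have an early transition state. The forecaster judged the two breaking bonds to be inequivalent. The forecaster argued that the secondary carbon C1 should support developing allylic character better than the methylene carbon C6. It expected C1-N9 to be the longer bond at the transition state, and it guessed a length for each of the two bonds. The forecaster weighed the stretching needed against the intrinsic cost of breaking two carbon-nitrogen bonds in concert, and it guessed a value for the free-energy barrier from that balance.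

On to the calculation, with one convention before any energy: barriers are counted from the reactant at its lowest located minimum; unless something else is named they are given in free energy (harmonic, 1 atm), in the gas phase, at ωB97M-V/def2-TZVP//B3LYP-D3(BJ)/def2-SVP. Height of the step: the calculation gives a barrier in free energy (harmonic, 1 atm) above the reactant at its lowest located minimum at ωB97M-V/def2-TZVP//B3LYP-D3(BJ)/def2-SVP in the gas phase that comes to 16.4 kcal/mol. The blind forecast of 27.0 kcal/mol for the barrier in free energy (harmonic, 1 atm) above the reactant at its lowest located minimum at ωB97M-V/def2-TZVP//B3LYP-D3(BJ)/def2-SVP in the gas phase came out 10.6 kcal/mol too high. For the whole step, from the ring to the two products, there is a -47.6 kcal/mol reaction energy in free energy (harmonic, 1 atm) between the separate, relaxed molecules of the two sides at ωB97M-V/def2-TZVP//B3LYP-D3(BJ)/def2-SVP in the gas phase.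

Next, the saddle point itself, which has a single imaginary frequency of 542i cm-1. On the methyl-bearing side the optimised structures have C1-N9 measuring 1.50 Å at the reactant end of the path, then C1-N9 measuring 1.86 Å at the transition state. The forecast of 2.15 Å for C1-N9 came out 0.29 Å too long. On the methylene side the same two points give C6-N3 measuring 1.49 Å at the reactant end of the path, then C6-N3 measuring 1.84 Å at the transition state. The forecast of 1.95 Å for C6-N3 came out 0.11 Å too long, which counts as a hit. Set next to each other, C1-N9 at the transition state, 1.86 Å, and C6-N3, 1.84 Å, are about the same.

Then the motion across the barrier. Of the stretching of the two breaking bonds in the imaginary mode, C1-N9 makes up 50%. Along the path C1-N9 and C6-N3 change together, and the path has a single stage.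

Last question: how far have the bonds come? For the definitions, bond orders are Wiberg bond orders in the IAO basis and charges are IAO charges, at B3LYP-D3(BJ)/def2-SVP. The carbon framework at the saddle point shows a bond order of 1.27 for C1-C2 at the transition state, a bond order of 1.27 for C5-C6 and a bond order of 1.54 for C2-C5. The departing nitrogens have a bond order of 2.37 for N3-N9. For the breaking bonds, the bond order of C1-N9 at the transition state, 0.55, and that of C6-N3, 0.58, are about the same. C1-N9 has covered 42% of the way to its product bond order at the transition state, and C6-N3 has covered 41% of the way to its product bond order. The two breaking bonds have made 41% of their change in bond order on average. C1-N9 and C6-N3 are about equally far along at the transition state. As to the position of the saddle point on the path, the blind forecast that the transition state would be early does not hold: the saddle point is central.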